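The forecaster could see the drawn structures, the list of bonds that change, and the level and medium of the calculation; it could see no energy, no length and no bond order. The reactant is `C=C(C=O)[C@H](N)O`, and the labelled reaction is `C=[C:8]([CH:2]=O)[C@H:9](N)[OH:1]>>C=[C:8]=[CH:9]N.O=[CH:2][OH:1]`. As drawn, the hydroxyl oxygen O1 sits on C9, which also bears the amino group, and the formyl carbon C2 sits on the neighbouring carbon C8. To reach `C=[C:8]=[CH:9]N` and `O=[CH:2][OH:1]`, C2-O1 forms, while C8-C2 breaks and C9-O1 breaks. The reacting atoms O1, C2, C8 and C9 make up a ring of four atoms at the transition state.

The forecaster reasoned that a four-centre arrangement should give poor overlap and that three bonds changing in one motion should be costly. It thought that the amino group on C9 could ease the departure of O1, and that attack of an oxygen lone pair on the carbonyl carbon would spare part of the penalty. The forecaster judged the step to be thermodynamically unfavourable, and it inferred that the transition state should lie late, with both breaking bonds stretched. It expected C8-C2 to be the more stretched of the two, and it argued that the carbon-oxygen bond is intrinsically the shorter one and could break with some ionic assistance.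

The geometry of the saddle point comes before any energy. It is a true first-order saddle point with a single imaginary frequency of 392i cm-1. In the reactant minimum the optimised structure has C8-C2 measuring 1.50 Å at the reactant end of the path and C9-O1 measuring 1.43 Å. For the carbon-carbon bond the saddle point shows C8-C2 measuring 1.57 Å at the transition state. The forecast of 2.05 Å for C8-C2 is 0.48 Å longer than the calculated value. The bond from C9 to the hydroxyl oxygen is the next to look at, and the calculation places C9-O1 measuring 2.17 Å. On this second distance, the forecast of 1.95 Å for C9-O1 is 0.22 Å shorter than the calculated value. The new bond completes the ring, with C2-O1 measuring 1.65 Å against C2-O1 measuring 1.34 Å at the product end of the path.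

How far each bond has come is a matter of bond orders, and a convention is needed: the charges are IAO charges and the bond orders are of Wiberg's kind, in the IAO basis, at B3LYP-D3(BJ)/def2-SVP. By that count, C9-O1 stands at 76% of its change in bond order at the transition state, and C2-O1 stands at 53% of its change in bond order. For the third bond, C8-C2 stands at 18% of its change in bond order. Accordingly, the bond order of C8-C2 at the transition state, 0.84, is larger than that of C9-O1, 0.22. The sequence is stated directly: along the path C8-C2 lags behind C9-O1, and along the path C2-O1 changes before C8-C2. As for the form of the path, the path runs in two stages through a single transition state, with no minimum between them. Over the whole set, the three forming and breaking bonds have made 49% of their change in bond order on average at the transition state. Regarding the position of the saddle point, the blind forecast that the transition state would be late does not hold: the transition state is central.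

The energies remain, and their convention is this: unless something else is named, an energy here is an electronic energy at ωB97M-V/def2-TZVP on geometries from B3LYP-D3(BJ)/def2-SVP in the gas phase, and a barrier is counted from the minimum at the reactant end of the path. Between reactant and products the computation yields a 13.6 kcal/mol reaction energy in electronic energy between the minima at the two ends of the path at ωB97M-V/def2-TZVP//B3LYP-D3(BJ)/def2-SVP in the gas phase. The climb to the saddle point is a barrier in electronic energy above the minimum at the reactant end of the path at ωB97M-V/def2-TZVP//B3LYP-D3(BJ)/def2-SVP in the gas phase that comes to 50.4 kcal/mol. For that height, the blind forecast of 47.0 kcal/mol for the barrier in electronic energy above the minimum at the reactant end of the path at ωB97M-V/def2-TZVP//B3LYP-D3(BJ)/def2-SVP in the gas phase lies 3.4 kcal/mol under the calculated value.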